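The question is how high the barrier of this ring closure lies and what its transition state looks like, given only the two molecules and the bonds that change between them.

The forecaster saw the structures, the bonds that change, the level, the medium and what was asked, and it saw no number of the calculation. As drawn, from left to right, this step is a [2+2] cycloaddition of two ketenes to a 4-alkylidene beta-lactone (the diketene type). Partner A is `O=[C:1]=[CH:7]F`, which bears C1 and C7, and partner B is `CC(=[C:4]=[O:8])C(C)C`, which bears C4 and O8. In partner A, C7 carries the fluorine and is doubly bonded to C1. In partner B, C4 stands between O8 and the carbon that bears the methyl and isopropyl groups. Two bonds form, C7-C4 and C1-O8, while C7-C1 and C4-O8 each drop to a single bond. The product as drawn holds a four-membered ring.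

The forecaster reasoned that C4, the central carbon of partner B, should be the natural site of attack for C7. It expected the fluorine to lower the nucleophilicity of C7 somewhat and to make C1 a more reactive site. The forecaster reasoned that O8 could engage C1 in a trailing, more ionic contact, so C1-O8 should stay long. It expected C7-C4 to be well formed at the transition state. The forecaster reasoned that the barrier should pay for two lost cumulene pi bonds and a new four-membered ring. It also expected the methyl and isopropyl groups to add some cost. It expected a transition state roughly midway between reactants and product.

The geometry comes first, one forming bond after the other. The optimised transition state has a C7-C4 distance of 2.06 Å at the transition state. The forecast of 2.00 Å for C7-C4 came out 0.06 Å too short, which counts as a hit. The same structure shows a C1-O8 distance of 2.15 Å. The forecast of 2.35 Å for C1-O8 came out 0.20 Å too long. The path ends at the product with a C7-C4 distance of 1.51 Å at the product end of the path and a C1-O8 distance of 1.38 Å.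

How far has each bond come at that point? Charges are IAO charges and bond orders are Wiberg bond orders in the IAO basis, at B3LYP-D3(BJ)/def2-SVP. The saddle point carries C7-C4 with a bond order of 0.35 at the transition state and C1-O8 with a bond order of 0.20. The two bonds of the partners stand at C7-C1 with a bond order of 1.33 and C4-O8 with a bond order of 1.56. C7-C4 has made 35% of its change in bond order, and C1-O8 has made 19% of its change in bond order. The two forming bonds have made 27% of their change in bond order on average. The blind forecast that the transition state would be central does not hold: this is an early transition state. As for the sequence, along the path C7-C4 changes before C1-O8. The path runs in one stage.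

Which way does charge move between the two molecules? The frontier orbitals are the place to start. The gap from the HOMO of partner A to the LUMO of partner B at B3LYP-D3(BJ)/def2-SVP, 5.8 eV, is larger than the gap from the HOMO of partner B to the LUMO of partner A at B3LYP-D3(BJ)/def2-SVP, 3.6 eV. In the computed structure, partner A has given up 0.18 e of charge at the transition state, and partner B has taken up 0.18 e of charge at the transition state.

The energy remains to be answered. Barriers are counted from the complex of the two partners; unless something else is named they are given in electronic energy, in the gas phase, at PBE0-D3(BJ)/def2-SVP//B3LYP-D3(BJ)/def2-SVP. Over the whole step the calculation gives a reaction energy in electronic energy between the minima at the two ends of the path at PBE0-D3(BJ)/def2-SVP//B3LYP-D3(BJ)/def2-SVP in the gas phase that comes to -45.4 kcal/mol. The climb can be taken apart into what each partner pays and what the pair receives back. The electronic distortion energy of partner A at B3LYP-D3(BJ)/def2-SVP in the gas phase, 10.5 kcal/mol, is smaller than that of partner B, 12.5 kcal/mol. Against this cost stands an electronic interaction energy of -10.7 kcal/mol between the two distorted partners at the transition state at B3LYP-D3(BJ)/def2-SVP in the gas phase. The 10.5 kcal/mol of electronic energy to distort partner A, the 12.5 kcal/mol of electronic energy to distort partner B and the electronic interaction energy of -10.7 kcal/mol between them add up to the barrier of 12.3 kcal/mol in electronic energy above the separated molecules at B3LYP-D3(BJ)/def2-SVP in the gas phase. The answer to the opening question is a barrier in electronic energy above the complex of the two partners at PBE0-D3(BJ)/def2-SVP//B3LYP-D3(BJ)/def2-SVP in the gas phase that comes to 15.5 kcal/mol. The blind forecast of 23.0 kcal/mol for the barrier in electronic energy above the complex of the two partners at PBE0-D3(BJ)/def2-SVP//B3LYP-D3(BJ)/def2-SVP in the gas phase came out 7.5 kcal/mol too high.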